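Let us begin with what the forecaster could see, and what not. On the board were the two drawn reactants, the drawn product, the bonds that change, the level and the medium. Hidden from view was every number of the calculation.

Here are the structures. Partner A is `[CH:8]#[N+:7][O-:6]`, which bears O6, N7 and C8, and partner B is `O=C1CCC[CH:2]=[C:5]1Cl`, which bears C2 and C5. The whole step, with labels, is `[CH:8]#[N+:7][O-:6].O=C1CCC[CH:2]=[C:5]1Cl>>O=C1CCC[C@@H:2]2[O:6][N:7]=[CH:8][C@:5]12Cl`. In partner A the atoms O6, N7 and C8 stand in a row, with a formal negative charge on O6 and a formal positive one on N7. In partner B, C5 carries the chlorine and sits next to the carbonyl carbon, and C2 is its neighbour across the double bond. C8-C5 forms and O6-C2 forms, so a new five-membered ring is fused onto the six-membered one. C5 ends up with four non-hydrogen neighbours.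

Now the reasoning from the drawing alone. The forecaster reasoned that the carbon end of partner A interacts more strongly than the oxygen end. It expected the chlorine and the carbonyl group to help that carbon end approach, but it also thought that the fully substituted C5 would keep the new carbon-carbon distance somewhat stretched. The oxygen was thought to be a weak nucleophile, so its distance to C2 should be the longer of the two. For the barrier, the forecaster assumed the usual height of this family of cycloadditions. It expected the substitution at C5 and the pairing of oxygen with the beta carbon to add something on top. As to the place of the saddle point, the forecaster pictured it midway along the path.

We turn to the optimised saddle point, where the reacting atoms form a ring of five atoms, and we start with the carbon-carbon contact. The calculation finds C8-C5 measuring 2.17 Å at the transition state, and the forecast of 2.20 Å for C8-C5 was 0.03 Å too long, which counts as a hit. At the other end of the ring we have O6-C2 measuring 2.23 Å. Here the forecast of 2.40 Å for O6-C2 was 0.17 Å too long.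

Next we ask how far the bonds have come. A word on terms: by bond order is meant the Wiberg bond order in the IAO basis, by charge the IAO charge, at B3LYP-D3(BJ)/def2-SVP. In these terms C8-C5 has made 31% of its change in bond order at the transition state, and O6-C2 has made 29% of its change in bond order. On the place of the saddle point along the path, the blind forecast that the transition state would be central does not hold: the saddle point is early.

What remains is the height. For the energies, the level is M06-2X/def2-TZVP//B3LYP-D3(BJ)/def2-SVP in the gas phase and the energies are given in free energy (harmonic, 1 M), unless something else is named; a barrier is counted from the complex of the two partners. The computed climb is a barrier in free energy (harmonic, 1 M) above the complex of the two partners at M06-2X/def2-TZVP//B3LYP-D3(BJ)/def2-SVP in the gas phase that comes to 25.7 kcal/mol. The blind forecast of 18.5 kcal/mol for the barrier in free energy (harmonic, 1 M) above the complex of the two partners at M06-2X/def2-TZVP//B3LYP-D3(BJ)/def2-SVP in the gas phase was 7.2 kcal/mol too low.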